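`CC(C)(C)[C@@H:1]1[CH:7]=[CH:2][CH2:4][S:8]1(=O)=O>>CC(C)(C)/[CH:1]=[CH:7]/[CH:2]=[CH2:4].O=[S:8]=O`

`CO[C@H:1]1[CH:7]=[CH:2][CH2:4][S:8]1(=O)=O>>CO/[CH:1]=[CH:7]/[CH:2]=[CH2:4].O=[S:8]=O`

Taken from left to right as drawn, the one reaction is a cheletropic loss of sulfur dioxide from a 3-sulfolene to a diene and so is the other.

The tert-butyl member and the methoxy member start from the same kind of molecule: a five-membered ring of four carbons and one sulfur, with two oxygens on the sulfur and one double bond in the ring. That one ring molecule is all that stands on the left-hand side of each reaction. On the right-hand side stand two molecules: an open-chain diene and sulfur dioxide. The bonds C1-S8 and C4-S8 break in both reactions. S8 and its two oxygens make up the sulfur dioxide, and the ring is gone. C1-C7 rises to a double bond, C2-C4 rises to a double bond, and C7-C2 drops to a single bond. C1, C7, C2 and C4 now make up the chain of the diene, with C4 as its methylene end. The changed group is the one on C1: the tert-butyl member has a tert-butyl group there, bonded through its central carbon, and the methoxy member has a methoxy group, bonded through its oxygen. On the left-hand side this group sits directly on C1, an atom whose bonds change, and C1 is also bonded to S8. On the right-hand side the group is still on C1, at the opposite end of the diene from C4.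

Two reaction energies within 1.0 kcal/mol of each other are too close to call; otherwise the more negative one is named as the lower; reactants and products keep the structures optimised at B3LYP-D3(BJ)/def2-SVP, at whichever level their energy is computed; what is compared throughout is the electronic reaction energy in the gas phase; one definition serves both members: right-hand side less left-hand side, taken between the separate, relaxed molecules of the two sides.

Taken at M06-2X/def2-TZVP, the reaction energy is 15.4 kcal/mol in the tert-butyl member's case and 9.4 kcal/mol in the methoxy member's: the methoxy member is lower in reaction energy by 6.0 kcal/mol.

The tert-butyl member's reaction energy at ωB97M-V/def2-TZVP amounts to 16.0 kcal/mol, the methoxy member's to 10.5 kcal/mol, so that the methoxy member lies 5.5 kcal/mol lower.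

The methoxy member's reaction energy less the tert-butyl member's equals the energy of an exchange on paper, in which the methoxy member's reaction runs forwards and the tert-butyl member's backwards.

The tert-butyl member's reaction energy shifts by +0.6 kcal/mol between M06-2X/def2-TZVP and ωB97M-V/def2-TZVP; the methoxy member's shifts by +1.1 kcal/mol; the difference was -6.0 kcal/mol and becomes -5.5 kcal/mol: a change of 0.5 kcal/mol.

Within the class (397 counted pairs from 293 reactions), the median shift of a reaction energy is 0.9 kcal/mol in size, the median change of a difference 0.2 kcal/mol; eight in ten differences change by 0.5 kcal/mol or less; a lower member can be named at M06-2X/def2-TZVP in 300 pairs: at ωB97M-V/def2-TZVP the same member is lower in 285, the other in none, and the call is too close in 15; that count includes this pair.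

If the pair is a new one of this class, carry the difference at M06-2X/def2-TZVP over unchanged; eight times out of ten the difference at ωB97M-V/def2-TZVP lies within 0.5 kcal/mol of that; of the 300 ranked pairs the ranking survives in 285; the 0.2 kcal/mol of a difference compares with 0.9 kcal/mol for a reaction energy on its own: at least double; the counts compare one setting with the other and give no verdict on either level.

This pair: a change of 0.5 kcal/mol in the difference, within the 0.5 kcal/mol that covers eight pairs in ten; the methoxy member stays the lower member, at M06-2X/def2-TZVP and at ωB97M-V/def2-TZVP.

How often such an estimate holds was counted on some computed cases of the class; for further cases it may hold less often.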